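`C[CH:8]([CH3:1])[S@@:3](C)=[N:6]C(=O)c1ccc(F)cc1`

Sulfur S3 carries three neighbours as drawn: a methyl group, the secondary carbon C8, and N6 on a double bond. C8 bears a methyl group and C1, itself a methyl carbon, and H1 is one of the hydrogens of C1. N6 carries a carbonyl group joined to a fluorophenyl ring. The reaction as drawn is `C[CH:8]([CH3:1])[S@@:3](C)=[N:6]C(=O)c1ccc(F)cc1>>C[CH:8]=[CH2:1].C[S:3][NH:6]C(=O)c1ccc(F)cc1`.

As drawn, from left to right, this step is a syn elimination of a sulfilimine over five centres, the nitrogen taking the beta hydrogen, giving an alkene and a sulfenamide.

The drawing asks for three changes at the reacting atoms: H1-N6 forms, H1-C1 breaks and C8-S3 breaks. C1-C8 rises to a double bond, and S3-N6 drops to a single bond.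

What should such a step cost, and how should it run? The forecaster reasoned that the carbonyl group on N6 draws on the nitrogen lone pair. That should make N6 a weaker base and a less willing taker of H1. The forecaster estimated the barrier from a related sulfoxide elimination, with an addition for this nitrogen. The forecaster expected H1 to move toward N6 first. The forecaster argued that charge building at C1 should find support from the sulfur on the adjacent carbon, C8. C8-S3 should lengthen more slowly and should break mainly past the transition state. The forecaster pictured one transition state, roughly midway, on a path with no intermediate. The path should then run in a single stage.

For the energies ahead, unless the sentence names something else, read every energy as electronic energy at B3LYP-D3(BJ)/def2-SVP in the gas phase and every barrier as measured from the minimum at the reactant end of the path. For the bonds, by bond order is meant the Wiberg bond order in the IAO basis, by charge the IAO charge.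

For H1 with its neighbours C1 and N6, and for C8-S3, the point at 50% of the stretch of the path in which the bonds change has an electronic energy at B3LYP-D3(BJ)/def2-SVP in the gas phase of 20.7 kcal/mol above the minimum at the reactant end of the path, with 1.66 Å for H1-N6 (bond order 0.17), 1.15 Å for H1-C1 (0.75), 2.35 Å for C8-S3 (0.58).

Where does the transition state lie? The transition state is reached at 61% of the stretch of the path in which the bonds change. The blind forecast that the transition state would be central holds: at the transition state the three forming and breaking bonds stand, on average, at 46% of their change in bond order; under 40% counts as early and over 60% as late, so it is central; the per cent of the stretch measures something else, the place on the way.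

How high does the path go? The calculation gives a 34.3 kcal/mol barrier above the minimum at the reactant end of the path, in electronic energy at ωB97M-V/def2-TZVP//B3LYP-D3(BJ)/def2-SVP in the gas phase. The path itself shows a 22.9 kcal/mol barrier above the minimum at the reactant end of the path, in electronic energy at B3LYP-D3(BJ)/def2-SVP in the gas phase. The blind forecast of 29.0 kcal/mol for the barrier in electronic energy above the minimum at the reactant end of the path at B3LYP-D3(BJ)/def2-SVP in the gas phase turned out 6.1 kcal/mol too high.

What of the two bonds at H1? Along the path H1-C1 and H1-N6 change together.

And how does H1-N6 stand against C8-S3? H1-N6 is half changed at 63% of the stretch of the path in which the bonds change, and C8-S3 is half changed at 59% of that stretch. The blind forecast that H1-N6 would change before C8-S3 along the path stays open: the calculation does not settle it.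

How many stages does the path have? The forecast that the path would run in one stage holds: the path runs in one stage.

Back on the three bonds H1-N6, H1-C1 and C8-S3, the point at 97% of the stretch of the path in which the bonds change has an electronic energy at B3LYP-D3(BJ)/def2-SVP in the gas phase of 2.1 kcal/mol above the minimum at the reactant end of the path, with 1.03 Å for H1-N6 (bond order 0.83), 1.96 Å for H1-C1 (0.06), 2.76 Å for C8-S3 (0.07). The point at 97% of that stretch is not the path's end: its energy stands 8.9 kcal/mol above the minimum at the product end of the path. The step comes to a -6.8 kcal/mol reaction energy between the minima at the two ends of the path, in electronic energy at B3LYP-D3(BJ)/def2-SVP in the gas phase.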